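Notes on one pair: `C[C@@H:8]1[CH:4]=[C:5](C(F)(F)F)[CH2:9][S:6]1(=O)=O>>C/[CH:8]=[CH:4]/[C:5](C(F)(F)F)=[CH2:9].O=[S:6]=O` and `C[C@@H:8]1[CH:4]=[C:5](F)[CH2:9][S:6]1(=O)=O>>C/[CH:8]=[CH:4]/[C:5](F)=[CH2:9].O=[S:6]=O`.

One class holds both reactions shown: taken from left to right as drawn, either one is a cheletropic loss of sulfur dioxide from a 3-sulfolene to a diene.

The trifluoromethyl member has a trifluoromethyl group on C5 where the fluoro member has a fluorine atom, and that is the one change between the two structures. On the left-hand side, each member is a single molecule: a five-membered ring of one sulfur atom and four carbons, with two oxygens on the sulfur, a methyl group on one ring carbon and one carbon-carbon double bond in the ring. By label, the ring runs S6, C8, C4, C5, C9 and back to S6, with the methyl group on C8 and the double bond between C4 and C5. On the right-hand side stand two molecules: sulfur dioxide, which holds S6, and an open-chain diene with the chain C8, C4, C5, C9. The same bonds change in both members. C8-S6 and C9-S6 break, so the ring is gone. C8-C4 rises to a double bond, C5-C9 rises to a double bond, and C4-C5 drops to a single bond. The varied group sits on C5 on both sides, an atom whose bonds change. On the left-hand side it is next to C9, which is bonded to S6; on the right-hand side it is on an inner carbon of the diene, next to the methylene end C9.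

The structures of reactants and products were optimised once, at B3LYP-D3(BJ)/def2-SVP, and both levels use them; lower means further towards the negative; at 1.0 kcal/mol or less apart, two reaction energies are too close to call; neither the kind of energy nor the medium changes: each number is an electronic reaction energy in the gas phase; both reaction energies are defined alike: the difference between the separate, relaxed molecules of the two sides, with the left-hand side subtracted.

At M06-2X/def2-TZVP, 15.2 kcal/mol is computed as the reaction energy of the trifluoromethyl member, 12.3 kcal/mol as that of the fluoro member; the two differ by 2.9 kcal/mol, with the fluoro member the lower.

At ωB97M-V/def2-TZVP the reaction energy of the trifluoromethyl member is 16.4 kcal/mol and that of the fluoro member 13.1 kcal/mol; the fluoro member's reaction energy is the lower of the two, by 3.3 kcal/mol.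

Subtracting the trifluoromethyl member's reaction energy from the fluoro member's gives the energy of a formal exchange: the fluoro member's reaction forwards, the trifluoromethyl member's backwards.

From M06-2X/def2-TZVP to ωB97M-V/def2-TZVP, +1.2 kcal/mol is the shift of the trifluoromethyl member's reaction energy and +0.8 kcal/mol that of the fluoro member's: the difference goes from -2.9 kcal/mol to -3.3 kcal/mol, a change of 0.4 kcal/mol.

In this class, where 438 pairs of 294 reactions are counted, a pair's difference changes by a median of 0.2 kcal/mol, against 0.9 kcal/mol for a reaction energy alone, both as sizes; in eight pairs out of ten the change is 0.5 kcal/mol or less; for the 333 pairs that can be ranked at M06-2X/def2-TZVP, the ranking at ωB97M-V/def2-TZVP is the same in 314, reversed in none and too close to call in 19; the pairs counted for the class include this pair.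

In the case of one more pair from this class, carry the difference at M06-2X/def2-TZVP over unchanged; eight times out of ten the difference at ωB97M-V/def2-TZVP lies within 0.5 kcal/mol of that; in 314 of the 333 ranked pairs the lower member stays the same; single reaction energies are shifted at least twice as much, 0.9 kcal/mol against 0.2 kcal/mol in the median; what is measured is the change of level, not the error of either level.

Carried over unchanged, this pair's difference would be off by 0.4 kcal/mol, within the 0.5 kcal/mol allowed; the ranking is the same both times: the fluoro member lies lower at M06-2X/def2-TZVP and at ωB97M-V/def2-TZVP.

How often such an estimate holds was counted on some computed cases of the class; for further cases it may hold less often.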